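A forecaster working blind could see the structures, the bonds that change, the level, the medium and what was asked, and could see no number from the calculation. The reaction as drawn is `FC(F)[C:3](COC/[CH:9]=[CH:8]/[CH:7]=[CH2:5])=[CH2:1]>>FC(F)[C@@:3]12COC[C@@H:9]1[CH:8]=[CH:7][CH2:5][CH2:1]2`. As drawn, from left to right, this step is an intramolecular Diels-Alder reaction. In the reactant, C5 and C7 share a double bond, C8 and C9 share another, and C1 and C3 share a third. C3 also carries the difluoromethyl group, and a tether of three atoms, carbon, oxygen and carbon, joins C3 to C9. Two bonds form, C5-C1 and C9-C3. C7-C8 rises to a double bond. C5-C7, C8-C9 and C1-C3 each become single bonds in the drawn product. That product, `FC(F)[C@]12CCC=C[C@H]1COC2`, holds a five-membered ring containing the oxygen, fused to a six-membered ring of carbon. The ring fusion at the transition state treated here is cis.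

The forecaster reasoned that the diene carried no activating group and that the difluoromethyl group would withdraw only weakly. It thought that no strong polarization would lower the barrier much. The tether should help by holding the partners near one another. Forming a quaternary carbon at C3 next to the difluoromethyl group should cost something at the transition state. The forecaster inferred a figure for the barrier from these points. The forecaster reasoned that C5-C1 would be the shorter forming bond because its two methylene carbons could approach closely. It reasoned that C9-C3 would be the longer one because it joined two encumbered carbons, even with the short tether pulling them together. The exothermic conversion of two pi bonds into two sigma bonds should push the transition state toward the reactant side. The forecaster concluded that the transition state would be central because partial bonds of such lengths would belong to a geometry neither very early nor late.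

For the energies of this step, unless the sentence names something else, read every energy as enthalpy at ωB97M-V/def2-TZVP on geometries from B3LYP-D3(BJ)/def2-SVP in the gas phase and every barrier as measured from the reactant at its lowest located minimum. Between the two ends of the path the calculation places a reaction energy of -39.1 kcal/mol at ωB97M-V/def2-TZVP//B3LYP-D3(BJ)/def2-SVP in the gas phase, in enthalpy, between the reactant and the product, each at its lowest located minimum. The climb to the saddle point comes out as a 23.7 kcal/mol barrier at ωB97M-V/def2-TZVP//B3LYP-D3(BJ)/def2-SVP in the gas phase, in enthalpy, above the reactant at its lowest located minimum. The blind forecast of 24.0 kcal/mol for the barrier in enthalpy above the reactant at its lowest located minimum at ωB97M-V/def2-TZVP//B3LYP-D3(BJ)/def2-SVP in the gas phase was 0.3 kcal/mol too high, which counts as a hit.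

The geometry of the saddle point comes next, and the optimised structure has C5-C1 measuring 2.20 Å at the transition state. The forecast of 2.15 Å for C5-C1 was 0.05 Å too short, which counts as a hit. The second new bond appears as C9-C3 measuring 2.34 Å. The forecast of 2.30 Å for C9-C3 was 0.04 Å too short, which counts as a hit. For comparison, the computed path ends with C5-C1 measuring 1.53 Å at the product end of the path and C9-C3 measuring 1.56 Å.

By bond order is meant the Wiberg bond order in the IAO basis, by charge the IAO charge, at B3LYP-D3(BJ)/def2-SVP. The two new bonds appear with C5-C1 with a bond order of 0.39 at the transition state and C9-C3 with a bond order of 0.28. Along the chain from C5 to C9 the saddle point has C5-C7 with a bond order of 1.50, C7-C8 with a bond order of 1.37 and C8-C9 with a bond order of 1.52. Across the tether stands C1-C3 with a bond order of 1.51. Measured by bond order, C5-C1 has covered 38% of the way to its product bond order, and C9-C3 has covered 29% of the way to its product bond order. On average the two forming bonds stand at 33% of their change in bond order. Along the path the bonds change in one stage. The blind forecast that the transition state would be central does not hold: this is an early transition state.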